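The problem: the aminoalkyne diol `CC(O)(C#CN)CO` rearranges in a single step, `C[C:3](O)([C:6]#[C:5][NH2:7])[CH2:1]O>>C/[C:3](O)=[C:6](/[C-:5]=[NH2+:7])[CH2:1]O`. How high is the barrier above the reactant, and where between reactant and product does the transition state stand? The answer is wanted in this convention. The energies are electronic energies at B3LYP-D3/TZVP in the gas phase, each side as the set optimised it: the energies and the saddle point come from the RGD1 data set, which assigned the saddle point to this reaction with a trained classifier and reports no path followed from it at a DFT level. Ours are the bond orders (Wiberg, IAO basis) and the IAO charges, at B3LYP-D3(BJ)/def2-SVP on the set's geometries.

Solution. Read the drawn structures side by side. In the reactant the hydroxymethyl carbon C1 is bonded to the carbinol carbon C3, and C3 carries the alkyne through C6. In the product C1 is bonded to C6. So C3-C1 breaks and C1-C6 forms, while C3-C6 and C5-N7 rise to double bonds and C6-C5 drops to a single bond as drawn. C1, C3 and C6 make up a ring of three atoms at the saddle point.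

What would one say with the structures alone? The forecaster pictured C1 bridging C3 and C6, partly bonded to both. It reasoned that no cationic centre pulls the migrating carbon in, and that this carbon has no lone pair or aryl ring to support the bridge. The forecaster thought the hydroxyl and amino groups would help the product but not the bridged arrangement, so the climb was expected to be a hard one. Both partial bonds were expected to be stretched, the breaking one a little beyond the forming one.

For the geometry, the calculation gives 1.90 Å for C1-C6 and 2.08 Å for C3-C1 at the transition state. On the forming bond: the forecast of 1.95 Å for C1-C6 was 0.05 Å too long, which counts as a hit. On the breaking bond: the forecast of 2.05 Å for C3-C1 was 0.03 Å too short, which counts as a hit. The bond orders of the calculation place the saddle point between the two sides: on average the two forming and breaking bonds stand at 53% of their change in bond order, and the transition state is central.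

For the climb, the calculation gives a barrier above the reactant that comes to 54.2 kcal/mol. On that height: the blind forecast of 52.0 kcal/mol for the barrier was 2.2 kcal/mol too low. The calculation also gives a -7.6 kcal/mol reaction energy. For the way back it gives a reverse barrier above the product that comes to 61.9 kcal/mol.

The answer: a barrier of 54.2 kcal/mol above the reactant at B3LYP-D3/TZVP; a central transition state.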